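Start with the groups on the reacting atoms. The diene `CC[C:9]([CH:1]=[CH2:5])=[CH2:4]` has a conjugated chain of four carbons: C5, C1, C9 and C4. An ethyl group stands on C9, and C4 is the methylene end next to it. C1 carries only hydrogen, and C5 is the methylene end beyond it. The partner `O=C1OC[CH:7]=[CH:6]1` is a five-membered ring with one double bond in the ring, C6-C7. C6 is bonded to the carbonyl carbon of the ring's ester group. C7 is bonded to the ring methylene, and that methylene carries the ring oxygen.

Which bonds can form? The two methylene ends can meet C6 and C7 in two ways. On the para paths C5-C6 and C4-C7 form; on the meta paths C5-C7 and C4-C6 form. In each case the reacting atoms make a ring of six atoms. C1-C9 rises to a double bond, while C5-C1, C9-C4 and C6-C7 each drops to a single bond. For the endo para path the whole change is written `CC[C:9]([CH:1]=[CH2:5])=[CH2:4].O=C1OC[CH:7]=[CH:6]1>>CC[C:9]1=[CH:1][CH2:5][C@@H:6]2C(=O)OC[C@@H:7]2[CH2:4]1`. Each pairing comes in an endo and an exo form, giving four paths. The endo para path ends in `CCC1=CC[C@@H]2C(=O)OC[C@@H]2C1`, the exo meta path in `CCC1=CC[C@@H]2COC(=O)[C@@H]2C1`, the endo meta path in `CCC1=CC[C@H]2COC(=O)[C@H]2C1` and the exo para path in `CCC1=CC[C@H]2C(=O)OC[C@H]2C1`. The endo and exo products of each pairing are drawn as mirror images, but the hand shown is arbitrary: each path gives both enantiomers.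

The forecaster reasoned that the ethyl group would push electron density into the diene. It reasoned that the ester group would polarize C6-C7 and leave C7 as the electron-poor carbon. It thought that C4 would carry the larger share of the donor orbital. The forecaster expected that pairing C4 with C7 would lower the barrier of the para paths. The meta paths should pair C4 with C6 against the polarization and lie higher. The endo arrangement should let the carbonyl overlap with the diene. The forecaster judged that endo would lie below exo for each pairing and that the regiochemical effect would be the larger one. It expected the sequence endo para, exo para, endo meta, exo meta.

Unless something else is named, an energy here is an electronic energy at ωB97M-V/def2-TZVP on geometries from B3LYP-D3(BJ)/def2-SVP in the gas phase, and a barrier is counted from the separated molecules. As to the four barriers, the blind forecast that the barriers would rise in the order the endo para path, the exo para path, the endo meta path and the exo meta path does not hold: in rising order of the barrier in electronic energy above the separated molecules at ωB97M-V/def2-TZVP//B3LYP-D3(BJ)/def2-SVP in the gas phase: the endo meta path, 19.1 kcal/mol, and the endo para path, 19.5 kcal/mol, about the same; the exo para path, 20.6 kcal/mol, and the exo meta path, 20.9 kcal/mol, about the same.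

Now the two endo paths, side by side. The barrier in electronic energy above the separated molecules at ωB97M-V/def2-TZVP//B3LYP-D3(BJ)/def2-SVP in the gas phase of the endo meta path and that of the endo para path lie 0.4 kcal/mol apart, which counts as about the same. The endo meta path and the endo para path lie too close to name a winner.

Each exo path can be set against the endo meta path. The barrier in electronic energy above the separated molecules at ωB97M-V/def2-TZVP//B3LYP-D3(BJ)/def2-SVP in the gas phase of the exo meta path lies 1.8 kcal/mol above that of the endo meta path. The barrier in electronic energy above the separated molecules at ωB97M-V/def2-TZVP//B3LYP-D3(BJ)/def2-SVP in the gas phase of the exo para path lies 1.5 kcal/mol above that of the endo meta path. Over the whole series the calculation has a range of 1.8 kcal/mol between the lowest and the highest value of the barrier in electronic energy above the separated molecules at ωB97M-V/def2-TZVP//B3LYP-D3(BJ)/def2-SVP in the gas phase in the series.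

How far have the new bonds come at each transition state? The bond orders are of Wiberg's kind, in the IAO basis, at B3LYP-D3(BJ)/def2-SVP. The transition state is early in all four paths. Each transition state holds one new bond at C5 and one at C4, and these can be taken path by path.

C4-C7 at the transition state of the endo para path, 2.16 Å, is shorter than C5-C6, 2.34 Å. In bond order, C5-C6 stands at 30% of its change in bond order at the transition state of the endo para path, and C4-C7 stands at 41% of its change in bond order.

The exo meta path joins C5 to C7 and C4 to C6. C4-C6 at the transition state of the exo meta path, 2.33 Å, is longer than C5-C7, 2.19 Å. In bond order, C5-C7 stands at 38% of its change in bond order at the transition state of the exo meta path, and C4-C6 stands at 31% of its change in bond order.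

The endo meta path forms the same two bonds. C4-C6 at the transition state of the endo meta path, 2.33 Å, is longer than C5-C7, 2.18 Å. In bond order, C5-C7 stands at 39% of its change in bond order at the transition state of the endo meta path, and C4-C6 stands at 29% of its change in bond order.

The exo para path returns to C5-C6 and C4-C7. C4-C7 at the transition state of the exo para path, 2.17 Å, is shorter than C5-C6, 2.35 Å. In bond order, C5-C6 stands at 29% of its change in bond order at the transition state of the exo para path, and C4-C7 stands at 40% of its change in bond order.

What of the products? In rising order of the reaction energy in electronic energy between the separate, relaxed molecules of the two sides at ωB97M-V/def2-TZVP//B3LYP-D3(BJ)/def2-SVP in the gas phase: the endo para path, -44.5 kcal/mol, and the exo para path, -44.5 kcal/mol, and the endo meta path, -44.4 kcal/mol, and the exo meta path, -44.4 kcal/mol, about the same.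

A second set of barriers comes from the method that supplied the geometries. The calculation there has a barrier on the endo para path of 12.5 kcal/mol in electronic energy above the separated molecules at B3LYP-D3(BJ)/def2-SVP in the gas phase. Beside it stands a barrier on the exo meta path of 13.9 kcal/mol in electronic energy above the separated molecules at B3LYP-D3(BJ)/def2-SVP in the gas phase. Next comes a barrier on the endo meta path of 11.9 kcal/mol in electronic energy above the separated molecules at B3LYP-D3(BJ)/def2-SVP in the gas phase. There is also a barrier on the exo para path of 13.9 kcal/mol in electronic energy above the separated molecules at B3LYP-D3(BJ)/def2-SVP in the gas phase.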